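Let us put the step on the board: `C[C:6](=[CH2:5])[CH2:8][S@@:9](C)=[N:7]C(=O)CC#N>>C[C:6]([CH2:5][N:7](C(=O)CC#N)[S:9]C)=[CH2:8]`. C5-N7 forms and C8-S9 breaks. C5 is the methylene end of the alkene, and C8 is the methylene bonded to S9 in the reactant. Between them stands C6, which carries a methyl group. N7 is bonded to S9 and carries a carbonyl group, and past one further methylene that chain ends in a cyano group. Read across the arrow, C5-C6 and N7-S9 each drop to a single bond and C6-C8 rises to a double bond. S9 keeps its methyl group and stays on N7, so N7 ends up with three neighbours: C5, S9 and the carbonyl carbon.

As drawn, from left to right, this step is a [2,3] rearrangement of an allyl sulfilimine to an N-allyl sulfenamide.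

We have the saddle point and the minima on both sides optimised at B3LYP-D3(BJ)/def2-SVP, and every other level on our list is a single point on those structures. What does each of these single points do to the barrier? How high is the barrier at each level, once we write the numbers side by side? And how far apart do the two ends of the path lie? Unless something else is named, barriers are counted from the reactant at its lowest located minimum and given in electronic energy, in the gas phase, at B3LYP-D3(BJ)/def2-SVP.

We take the single points one at a time, each in a column of its own on the board. In the first column, with B3LYP-D3(BJ)/def2-SVP as the reference, B3LYP/6-31G(d)//B3LYP-D3(BJ)/def2-SVP gives a barrier, counted from the reactant at its lowest located minimum, that is 4.7 kcal/mol higher, in electronic energy in the gas phase. For the second column, with B3LYP-D3(BJ)/def2-SVP as the reference, B3LYP-D3(BJ)/def2-TZVP//B3LYP-D3(BJ)/def2-SVP gives a barrier, counted from the reactant at its lowest located minimum, that is 3.1 kcal/mol higher, in electronic energy in the gas phase. The third column comes next: with B3LYP-D3(BJ)/def2-SVP as the reference, M06-2X/6-311+G(d,p)//B3LYP-D3(BJ)/def2-SVP gives a barrier, counted from the reactant at its lowest located minimum, that is 6.8 kcal/mol higher, in electronic energy in the gas phase. The fourth column completes the round: with B3LYP-D3(BJ)/def2-SVP as the reference, PBE0-D3(BJ)/def2-TZVP//B3LYP-D3(BJ)/def2-SVP gives a barrier, counted from the reactant at its lowest located minimum, that is 5.9 kcal/mol higher, in electronic energy in the gas phase.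

With the shifts written down, we turn to the barriers themselves, in the same order of columns. With the saddle point and the minima on both sides kept as optimised at B3LYP-D3(BJ)/def2-SVP, the barrier in electronic energy above the reactant at its lowest located minimum in the gas phase comes to 16.6 kcal/mol at B3LYP-D3(BJ)/def2-SVP, 21.3 kcal/mol at B3LYP/6-31G(d), 19.7 kcal/mol at B3LYP-D3(BJ)/def2-TZVP, 23.4 kcal/mol at M06-2X/6-311+G(d,p) and 22.5 kcal/mol at PBE0-D3(BJ)/def2-TZVP.

That leaves the reactant and the product, and the gap between them in each column. At the reference, the calculation has a reaction energy of -27.1 kcal/mol at B3LYP-D3(BJ)/def2-SVP in the gas phase, in electronic energy, between the reactant and the product, each at its lowest located minimum. The first column carries a reaction energy of -22.4 kcal/mol at B3LYP/6-31G(d)//B3LYP-D3(BJ)/def2-SVP in the gas phase, in electronic energy, between the reactant and the product, each at its lowest located minimum. Under the second column we write a reaction energy of -17.3 kcal/mol at B3LYP-D3(BJ)/def2-TZVP//B3LYP-D3(BJ)/def2-SVP in the gas phase, in electronic energy, between the reactant and the product, each at its lowest located minimum. The third column holds a reaction energy of -24.2 kcal/mol at M06-2X/6-311+G(d,p)//B3LYP-D3(BJ)/def2-SVP in the gas phase, in electronic energy, between the reactant and the product, each at its lowest located minimum. And the fourth column closes the board with a reaction energy of -16.5 kcal/mol at PBE0-D3(BJ)/def2-TZVP//B3LYP-D3(BJ)/def2-SVP in the gas phase, in electronic energy, between the reactant and the product, each at its lowest located minimum. Outside that comparison, for steps of this kind the more reliable ωB97M-V/def2-TZVP puts the reaction energy about 5 kcal/mol higher than M06-2X/6-311+G(d,p) does, which would make it about -19 kcal/mol for this step. ωB97M-V/def2-TZVP also gives this step a barrier of 25.6 kcal/mol.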